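In `FC(F)(F)c1ccc(/[CH:8]=[O+:1]/[BH3-:6])cc1>>FC(F)(F)c1ccc([CH2:8][O:1][BH2:6])cc1`, the bond to be made is H6-C8 and the bond to be broken is B6-H6. As drawn, from left to right, this step is a hydride shift from boron to carbon in the Lewis adduct of a borane and a carbonyl compound.

What is the reactant? It is one molecule, built on a benzene ring with two substituents para to each other: the trifluoromethyl group and C8. C8 carries one hydrogen of its own and a double bond to O1. O1 has a formal positive charge and a bond to B6. B6 has a formal negative charge and three hydrogens, H6 among them.

What is the product? C8 carries two hydrogens, its own and the former H6, and C8-O1 drops to a single bond. O1 is neutral, with single bonds to C8 and B6. B6 is neutral as well and keeps two hydrogens.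

Between which atoms does H6 travel? B6 and C8 are both bonded to O1, so H6 passes between two neighbours of O1.

Every barrier is taken from the reactant at its lowest located minimum; nothing was optimised in a solvent model: the gas-phase geometries are kept, and the energy in such a model is computed on them as they are; the barriers told here are electronic energies, all at B3LYP-D3(BJ)/def2-SVP. This step's barrier stands at 15.6 kcal/mol in the gas phase and at 18.7 kcal/mol in a conductor-like polarizable continuum model of acetonitrile: a change of +3.1 kcal/mol. With 257 steps of this class counted, the barrier shifts by a median of +2.8 kcal/mol, in eight of ten steps by +2.0 kcal/mol to +3.4 kcal/mol; this step is one of the counted; it lies within that span. If a further step of this class is in question, add 2.8 kcal/mol to the value in the gas phase, and the result estimates that step's barrier in the conductor-like model of acetonitrile, plus or minus 0.8 kcal/mol, the span's greatest distance from the median; the margin speaks of the shift alone and leaves open whether the continuum model is right. Carried out on this step, the rule gives 15.6 kcal/mol plus 2.8 kcal/mol, that is 18.4 kcal/mol; computed in the conductor-like model of acetonitrile, the barrier is 18.7 kcal/mol, so that 0.3 kcal/mol lies between the two, inside the margin; without the 2.8 kcal/mol of the rule the gap is 3.1 kcal/mol.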